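`C[C@@H]1[O:1][CH2:3][C@@H:6]1[O:4]C`

O4-C3, C6-O1, C3-O1 and O4-C6: these four bonds are the ones to track in `C[C@@H]1[O:1][CH2:3][C@@H:6]1[O:4]C>>C[C@@H]1[O:1][C@@H:6]1[CH2:3][O:4]C`. The bonds that change in this step: two carbon-oxygen bonds form and two carbon-oxygen bonds break; the members of its class, steps that start from one molecule, drawn from two public data sets and recomputed here, share this pattern. Of a structure only the changing bonds, and which of them have an atom in common, decide on membership; 9 non-hydrogen atoms is the largest member's size.

The reactant, `C[O:4][C@H:6]1[CH2:3][O:1][C@H]1C`, is an oxetane: a four-membered ring of O1, C3, C6 and one unlabelled carbon that carries a methyl group and a hydrogen. O1 is bonded to C3 and to that methyl-bearing carbon. C3 is the ring methylene, with O1 on one side and C6 on the other. C6 is bonded to the methyl-bearing carbon as well, and it carries one hydrogen and the methoxy group, attached through O4, whose other neighbour is a methyl carbon.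

C3-O1 breaks, which opens the oxetane at its methylene end. O4-C6 breaks, which takes the methoxy oxygen off the ring. O4-C3 forms, and C6-O1 forms. At the saddle point the reacting atoms O1, C3, O4 and C6 form a ring of four atoms. The product, `C[O:4][CH2:3][C@H:6]1[O:1][C@H]1C`, is an epoxide: O1, C6 and the methyl-bearing carbon make up a new three-membered ring, C6 now bears a hydrogen and the methylene C3, and C3 now bears O4 with its methyl.

Both barriers count from the minimum at the reactant end of the path, at B3LYP-D3(BJ)/def2-SVP in the gas phase, with geometries and harmonic frequencies of that level; in this class one molecule passes through the saddle point. At absolute zero the vibrations still hold energy, the zero-point energy; its change up to the saddle point corrects the electronic barrier. The electronic barrier of this step, 81.3 kcal/mol, becomes 77.8 kcal/mol with zero-point energy: the correction amounts to -3.5 kcal/mol. In the 127 steps counted for this class the median correction is -3.4 kcal/mol, four in five from -4.2 kcal/mol to -2.8 kcal/mol; this step's correction lies inside that range. On a further step of the class take 3.4 kcal/mol off the electronic barrier and keep a margin of 0.8 kcal/mol: that held in at least four of five counted steps. Applied here the rule yields 77.9 kcal/mol, the calculation 77.8 kcal/mol; that leaves 0.1 kcal/mol, which is inside the margin.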